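`c1(-c2ccco2)c(c[cH:4][c:7](c1)[NH:2][C:3](=[O:9])[C:1](S(=O)(c1ccc(cc1)Cl)=[O:8])([CH3:6])C)Cl`

First, the neighbours. C3 carries the carbonyl oxygen O9 and the quaternary carbon C1, and C1 holds methyl groups plus a sulfonyl group with a chlorophenyl ring on it, while N2 carries H2 and an aryl ring through C7, and that ring bears a furan ring and a chlorine. Here's the molecule: `c1(-c2ccco2)c(c[cH:4][c:7](c1)[NH:2][C:3](=[O:9])[C:1](S(=O)(c1ccc(cc1)Cl)=[O:8])([CH3:6])C)Cl`. Reading it off, the bond that turns is C3-N2. The motion is a turn around the bond from carbon to nitrogen of an N-aryl amide. H2 and C7 trade places: H2 is on the side of O9 in the starting form, C7 in the final form. Behind coordinates and energies stands a neural network potential named OrbMol v2.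

The forecaster had the drawing, the type of step and a note on the start, and no number. It read the start as an unusual cis-type anilide: with H2 beside O9, the aryl ring sat on the side of C1, pressed against the methyls and the bulky sulfonyl group, and gave up the contact between its ortho hydrogen and O9. At the end it placed C7 beside O9, with the ring roughly coplanar with the amide, and H2 pointing toward C1, where it could reach O8 in a hydrogen-bonded ring. Relief of crowding plus that new hydrogen bond led it to put the end well below the start. For the barrier it reasoned that rotation gives up the donation from nitrogen into the carbonyl, that the aryl ring already competes for that donation, and that the sulfonyl on C1 only partly offsets this. Starting from the strained form, it then took the energy gap off the climb from the stable end. At the saddle it pictured C3-N2 losing its partial double-bond character and stretching toward a single bond.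

Energies are gas-phase electronic energy, measured from the starting minimum. The step costs a 9.8 kcal/mol barrier. A single starting conformer underlies the barrier. For the barrier the forecast was 10.5 kcal/mol, 0.7 kcal/mol too high. The second minimum sits 9.1 kcal/mol below the first, and that leaves a barrier of 18.9 kcal/mol for the way back. For the end minus the start the guess came to -7.5 kcal/mol, 1.6 kcal/mol too high. OrbMol v2 was trained to match ωB97M-V/def2-TZVPD.

Okay, geometry next. C3-N2 runs from 1.36 Å through 1.42 Å at the top of the barrier to 1.36 Å. The guess for the axis at the saddle point, 1.44 Å, was 0.02 Å too long. In the starting form the torsion O9-C3-N2-H2 is about 0°, at the top of the barrier 90°, in the final form about 170°. At the top of the barrier the dihedral angle O9-C3-N2-C7 comes to -121°; it is about 165° in the starting form and about 10° in the final form. In the starting form the sum of the three bond angles at N2 is 358°, at the top of the barrier about 355°, in the final form 357°. In the starting form the distance H2···O8 is 4.0 Å, at the top of the barrier 2.5 Å, in the final form 2.0 Å. The group joined through C1-C3 turns as well: the dihedral angle C6-C1-C3-O9 is about 165° in the starting form, 167° at the top of the barrier and about 120° in the final form. The group joined through N2-C7 turns as well: the tilt about N2-C7, counted from flat, reads about 30° at the top of the barrier, against about 70° in the starting form and about 20° in the final form. Only one of the two paths over the top was calculated.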